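In the reaction `CO[c:9]1o[cH:3][cH:7][cH:6]1.CC/[CH:2]=[N:8]/C>>CC[C@@H:2]1[C@H:3]2O[C@:9](OC)([CH:6]=[CH:7]2)[N:8]1C`, a methoxy group and the ring oxygen both sit on C9, and C6 is the other ring neighbour of that carbon. C3 carries a hydrogen and is bonded to the same ring oxygen. The carbon-nitrogen double bond of the partner bears an ethyl group on C2 and a methyl group on N8.

The step drawn here, read from left to right, is a hetero-Diels-Alder reaction of a diene with a heterodienophile.

Reading across the arrow, two bonds form: C3-C2 and C9-N8 are the new bonds. C2-N8 drops to a single bond. In the five-membered ring, C3-C7 and C6-C9 each drop to a single bond, and C7-C6 rises to a double bond. The ring oxygen stays bonded to C3 and C9, so C9 in the product holds the methoxy group, that oxygen, N8 and C6.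

The saddle point of this step and the minima on both sides were optimised at B3LYP-D3(BJ)/def2-SVP, and every other level named below is a single point on those structures. At the saddle point the reacting atoms form a ring of six atoms, and the shape is endo, with ethyl as the reference group. How high is the barrier at each level? How far does each value lie from the one at the level of the optimisation? What follows sets out values for this one saddle point and offers no ranking of the levels.

For the energies, unless something else is named, an energy here is an electronic energy at B3LYP-D3(BJ)/def2-SVP in the gas phase and a barrier is counted from the separated molecules. The starting value is a 24.5 kcal/mol barrier at B3LYP-D3(BJ)/def2-SVP in the gas phase, in electronic energy, above the separated molecules. Changing the basis set alone brings a 23.5 kcal/mol barrier at B3LYP-D3(BJ)/6-31G(d)//B3LYP-D3(BJ)/def2-SVP in the gas phase, in electronic energy, above the separated molecules. The next single point yields a 24.3 kcal/mol barrier at PBE0-D3(BJ)/def2-TZVP//B3LYP-D3(BJ)/def2-SVP in the gas phase, in electronic energy, above the separated molecules. Then comes a 28.2 kcal/mol barrier at M06-2X/def2-TZVP//B3LYP-D3(BJ)/def2-SVP in the gas phase, in electronic energy, above the separated molecules. The remaining single point gives a 29.7 kcal/mol barrier at ωB97X-D/def2-TZVP//B3LYP-D3(BJ)/def2-SVP in the gas phase, in electronic energy, above the separated molecules.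

What separates the two sides of the step at each level? The optimisation level returns a -3.0 kcal/mol reaction energy at B3LYP-D3(BJ)/def2-SVP in the gas phase, in electronic energy, between the separate, relaxed molecules of the two sides. The change of basis set yields a -3.7 kcal/mol reaction energy at B3LYP-D3(BJ)/6-31G(d)//B3LYP-D3(BJ)/def2-SVP in the gas phase, in electronic energy, between the separate, relaxed molecules of the two sides, and the next single point a -6.5 kcal/mol reaction energy at PBE0-D3(BJ)/def2-TZVP//B3LYP-D3(BJ)/def2-SVP in the gas phase, in electronic energy, between the separate, relaxed molecules of the two sides. The remaining two yield a -3.5 kcal/mol reaction energy at M06-2X/def2-TZVP//B3LYP-D3(BJ)/def2-SVP in the gas phase, in electronic energy, between the separate, relaxed molecules of the two sides and a -3.4 kcal/mol reaction energy at ωB97X-D/def2-TZVP//B3LYP-D3(BJ)/def2-SVP in the gas phase, in electronic energy, between the separate, relaxed molecules of the two sides.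

Now the barriers again, each held against the level of the optimisation. For the change of basis set, set against B3LYP-D3(BJ)/def2-SVP, B3LYP-D3(BJ)/6-31G(d)//B3LYP-D3(BJ)/def2-SVP moves the barrier, counted from the separated molecules, by 1.0 kcal/mol: the two values count as about the same; both barriers are in electronic energy in the gas phase. Turning to the next level, set against B3LYP-D3(BJ)/def2-SVP, PBE0-D3(BJ)/def2-TZVP//B3LYP-D3(BJ)/def2-SVP moves the barrier, counted from the separated molecules, by 0.2 kcal/mol: the two values count as about the same; both barriers are in electronic energy in the gas phase. In the same way, set against B3LYP-D3(BJ)/def2-SVP, M06-2X/def2-TZVP//B3LYP-D3(BJ)/def2-SVP raises the barrier, counted from the separated molecules, by 3.7 kcal/mol; both barriers are in electronic energy in the gas phase. Finally, set against B3LYP-D3(BJ)/def2-SVP, ωB97X-D/def2-TZVP//B3LYP-D3(BJ)/def2-SVP raises the barrier, counted from the separated molecules, by 5.2 kcal/mol; both barriers are in electronic energy in the gas phase.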